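In `FC(F)(F)[C:5]#[CH:7]` the trifluoromethyl group sits on C5, one of the two carbons of the triple bond, and C7 carries the hydrogen. In `CO[C:5]#[CH:7]` a methoxy group takes that place on C5. The partner in both reactions is the nitrile oxide `Clc1ccccc1[C:8]#[N+:4][O-:6]`, with the chlorophenyl ring on C8, C8 bonded to N4 and N4 bonded to O6. The reaction as drawn for the first member is `Clc1ccccc1[C:8]#[N+:4][O-:6].FC(F)(F)[C:5]#[CH:7]>>FC(F)(F)[c:5]1[c:8](-c2ccccc2Cl)[n:4][o:6][cH:7]1`. C8-C5 forms, O6-C7 forms, and C5, C7, O6, N4 and C8 close into a ring of five atoms. The group that varies stands on an atom that gains a bond, and that atom is joined to C7, the other alkyne carbon that gains one.

Which member should have the lower barrier? The forecaster reasoned that methoxy would place the larger occupied coefficient on C7. The forecaster argued that C7 has to bond to oxygen here, and that this orientation would be mismatched for that group. Trifluoromethyl was expected to leave the triple bond electron poor, which should suit the oxygen end of the dipole at C7. The forecaster thought the inductive pull would ease the bending of the alkyne. The forecaster concluded that the trifluoromethyl member would have the lower barrier, and it guessed a figure for the gap.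

The level is ωB97M-V/def2-TZVP//B3LYP-D3(BJ)/def2-SVP in the gas phase, the energies are given in electronic energy and a barrier is counted from the separated molecules, unless something else is named. The blind forecast that the trifluoromethyl member would have the lower barrier holds: the barrier in electronic energy above the separated molecules at ωB97M-V/def2-TZVP//B3LYP-D3(BJ)/def2-SVP in the gas phase for the trifluoromethyl member, 10.5 kcal/mol, is lower than that for the methoxy member, 16.2 kcal/mol. On the size of the gap, the blind forecast of 2.0 kcal/mol for the gap by which the trifluoromethyl member would lie below the other, both barriers taken in electronic energy above the separated molecules at ωB97M-V/def2-TZVP//B3LYP-D3(BJ)/def2-SVP in the gas phase, came out 3.7 kcal/mol too small. Member against member, the barrier in electronic energy above the separated molecules at ωB97M-V/def2-TZVP//B3LYP-D3(BJ)/def2-SVP in the gas phase of the methoxy member lies 5.7 kcal/mol above that of the trifluoromethyl member.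

Now the transition states. Bond orders are Wiberg bond orders in the IAO basis, at B3LYP-D3(BJ)/def2-SVP. How far have C8-C5 and O6-C7 come in each member? The two members are about the same in the mean share of their change in bond order that the two forming bonds have made, the share of its change in bond order that C8-C5 has made and the share of its change in bond order that O6-C7 has made, all at the transition state.

Within the trifluoromethyl member, the two bonds can be set against each other. O6-C7 and C8-C5 are about equally far along at the transition state of the trifluoromethyl member.

How evenly do the two bonds change in each transition state? The synchronicity at the transition state of the methoxy member, 0.90, is smaller than that at the transition state of the trifluoromethyl member, 0.99. And where does each stand on its path? The transition state is early in both members.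

Where does the step end? The reaction energy in electronic energy between the separate, relaxed molecules of the two sides at ωB97M-V/def2-TZVP//B3LYP-D3(BJ)/def2-SVP in the gas phase for the methoxy member, -86.0 kcal/mol, is higher than that for the trifluoromethyl member, -87.2 kcal/mol.

Last comes the method used for the geometries, where the barrier in electronic energy above the separated molecules at B3LYP-D3(BJ)/def2-SVP in the gas phase for the methoxy member, 11.8 kcal/mol, is higher than that for the trifluoromethyl member, 6.7 kcal/mol.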